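The ring of atoms to look at is the four-membered ring of the lactone `C[C@H:5]1[CH2:6][C:1](=O)[O:7]1`, which runs from C1 to O7, on to C5 and C6, and back to C1: `C[C@@H:5]1[O:7][C:1](=O)[CH2:6]1>>C[CH:5]=[CH2:6].O=[C:1]=[O:7]`. A carbon-carbon bond breaks, a carbon-oxygen bond breaks, a carbon-carbon single bond becomes a double bond and a carbon-oxygen single bond becomes a double bond: this step and the other members of its class, steps that start from one molecule, taken from two public data sets and computed anew, share this pattern of bonds. The sorting looks at the changing bonds and at which of them share an atom, at nothing beyond in the molecule; the members hold up to 9 non-hydrogen atoms.

The reactant is a cyclic ester with one methyl group on its ring. C1 is the carbonyl carbon: it carries a carbonyl oxygen outside the ring, and inside the ring it is bonded to O7 and C6. O7 is the single-bonded oxygen of the ester, and it links C1 to C5. C5 carries the methyl group and one hydrogen, and it is the one stereocentre of the molecule. C6 is a methylene carbon with two hydrogens. Two bonds of the ring break, C6-C1 and C5-O7, and these lie opposite each other, so the ring splits into two fragments of two atoms each. C5-C6 rises to a double bond, and C1-O7 rises to a double bond. At the saddle point the reacting atoms form a ring of four atoms. One molecule gives two: C5 and C6 are now the alkene carbons of propene, `C=CC`, and C1 is the carbon of carbon dioxide, `O=C=O`, with a double bond to each oxygen.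

Both barriers count from the minimum at the reactant end of the path, at B3LYP-D3(BJ)/def2-SVP, with geometries and harmonic frequencies of that level, as an ideal gas at 298.15 K and 1 atm; in this class one molecule passes through the saddle point. A free energy of activation holds more than the electronic barrier: the changes in zero-point energy and thermal enthalpy, and the entropy change times minus the temperature. For this step the calculation gives 37.1 kcal/mol in electronic energy and 33.7 kcal/mol in free energy: its correction is -3.4 kcal/mol. One molecule keeps its translation and nearly all its rotation: the entropy term alone comes to -1.0 kcal/mol. Counted over 90 of the class's steps, the correction has a median of -3.5 kcal/mol; the middle four fifths reach from -4.6 kcal/mol to -2.7 kcal/mol; the step told here lies inside that range. An estimate for a further step of the class: its electronic barrier with 3.5 kcal/mol taken off, give or take 1.1 kcal/mol; at least four counted steps in five bear that out. Here: 37.1 kcal/mol less 3.5 kcal/mol leaves 33.6 kcal/mol, against 33.7 kcal/mol computed: 0.1 kcal/mol apart, inside the margin.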